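Two bonds are at stake in `C[C:4](=[S:9])[O:2][c:6]1ccccc1C1CCC1>>C[C:4]([S:9][c:6]1ccccc1C1CCC1)=[O:2]`: C6-S9 forms and C6-O2 breaks. As drawn, from left to right, this step is a 1,3 shift of an aryl group from oxygen to sulfur in O-aryl thiono compounds. C4 stays bonded to both O2 and S9 and keeps its methyl group, while O2-C4 rises to a double bond and C4-S9 drops to a single bond. The benzene ring carries a cyclobutyl group on the carbon next to C6, and that four-membered ring stands unchanged on both sides of the arrow. All of this can be read off the two structures, which give no energy. How high is the saddle point that separates them? Does that height stay put when the kind of energy is changed, and from which minimum is it counted? Where does the step lead?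

For all that comes next, unless something else is named, barriers are counted from the reactant at its lowest located minimum and given in electronic energy, in the gas phase, at ωB97M-V/def2-TZVP//B3LYP-D3(BJ)/def2-SVP. On that footing the step faces a 44.0 kcal/mol barrier at ωB97M-V/def2-TZVP//B3LYP-D3(BJ)/def2-SVP in the gas phase, in electronic energy, above the reactant at its lowest located minimum. Zero-point energy is the vibrational energy that a molecule retains even in its lowest vibrational state. Once it is included, the step carries a 42.3 kcal/mol barrier at ωB97M-V/def2-TZVP//B3LYP-D3(BJ)/def2-SVP in the gas phase, in electronic energy with zero-point energy, above the reactant at its lowest located minimum. Going from electronic energy to electronic energy with zero-point energy at B3LYP-D3(BJ)/def2-SVP in the gas phase lowers the barrier, counted from the reactant at its lowest located minimum, by 1.7 kcal/mol. Enthalpy is the next kind of energy, and the step then shows a 42.2 kcal/mol barrier at ωB97M-V/def2-TZVP//B3LYP-D3(BJ)/def2-SVP in the gas phase, in enthalpy, above the reactant at its lowest located minimum. Free energy comes after it, with a 43.0 kcal/mol barrier at ωB97M-V/def2-TZVP//B3LYP-D3(BJ)/def2-SVP in the gas phase, in free energy (harmonic, 1 atm), above the reactant at its lowest located minimum. Going from electronic energy to free energy (harmonic, 1 atm) at B3LYP-D3(BJ)/def2-SVP in the gas phase moves the barrier, counted from the reactant at its lowest located minimum, by 1.0 kcal/mol: the two values count as about the same. The treatment of low modes brings a 42.6 kcal/mol barrier at ωB97M-V/def2-TZVP//B3LYP-D3(BJ)/def2-SVP in the gas phase, in free energy (low modes after Grimme, 1 atm), above the reactant at its lowest located minimum. The standard state enters last, with a 43.0 kcal/mol barrier at ωB97M-V/def2-TZVP//B3LYP-D3(BJ)/def2-SVP in the gas phase, in free energy (harmonic, 1 M), above the reactant at its lowest located minimum and a 42.6 kcal/mol barrier at ωB97M-V/def2-TZVP//B3LYP-D3(BJ)/def2-SVP in the gas phase, in free energy (low modes after Grimme, 1 M), above the reactant at its lowest located minimum.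

From where is the count taken? Up to here the zero has been the reactant at its lowest located minimum. The path itself offers a second zero, and there the step stands at a 44.0 kcal/mol barrier at ωB97M-V/def2-TZVP//B3LYP-D3(BJ)/def2-SVP in the gas phase, in electronic energy, above the minimum at the reactant end of the path.

The end of the path remains. The step shows a -10.1 kcal/mol reaction energy at B3LYP-D3(BJ)/def2-SVP in the gas phase, in electronic energy, between the minima at the two ends of the path. The step has a -11.2 kcal/mol reaction energy at ωB97M-V/def2-TZVP//B3LYP-D3(BJ)/def2-SVP in the gas phase, in electronic energy, between the minima at the two ends of the path.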